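Which bonds have to be made and which broken, label by label? Read them off the step: `C[CH2:4][c:3]1[n:7][o:5][c:1](=O)[o:6]1>>C[CH2:4][N:7]=[C:3]=[O:6].O=[C:1]=[O:5]`. The step drawn here, read from left to right, is a loss of carbon dioxide from a dioxazolone to an isocyanate (the Lossen type).

You need one new bond, C4-N7, and three bonds gone: C4-C3, N7-O5 and C1-O6. What do you start from? The left side is a single molecule, a five-membered ring of C3, N7, O5, C1 and O6. C1 stands between O5 and O6 and bears a carbonyl oxygen outside the ring. C3 stands between O6 and N7 and bears the ethyl group, joined through its methylene carbon C4. N7 carries no substituent. What stands on the right? Two separate molecules. One is ethyl isocyanate: the ethyl group passes from C3 to N7, and C3-O6 rises to a double bond, with N7, C3 and O6 in a chain. The other is carbon dioxide, where C1 keeps its carbonyl oxygen and O5-C1 rises to a double bond.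

The energies are electronic, in the gas phase; the geometries come from B3LYP-D3(BJ)/def2-SVP and stay the same at both levels; reaction energies are differences between the separate, relaxed molecules of the two sides. From B3LYP/def2-SVP to B3LYP-D3(BJ)/def2-SVP this step's reaction energy goes from -42.3 kcal/mol to -39.2 kcal/mol: the reaction energy shifts by +3.1 kcal/mol. In this class, with 256 steps counted, the shift has a median of +3.5 kcal/mol, eight of ten from +3.2 kcal/mol to +4.2 kcal/mol; this step is among those counted and lies under that span. For a further step in this class, add 3.5 kcal/mol to the value at B3LYP/def2-SVP, and the result estimates its reaction energy at B3LYP-D3(BJ)/def2-SVP; the margin is 0.7 kcal/mol, that span's farthest reach from its median; the margin is on the shift between the two levels alone, not on how accurate either level is. This step by the rule: -42.3 kcal/mol plus 3.5 kcal/mol comes to -38.8 kcal/mol; the calculation at B3LYP-D3(BJ)/def2-SVP has -39.2 kcal/mol, 0.4 kcal/mol away, inside the margin; a step beyond the span's end nearer the median can still lie inside the margin, which is the span's longer side.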